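`C[C:6]#[N+:7][CH-:10]/[C:5](C)=[C:4](/c1ncco1)[CH3:8]`

What happens to the barrier and to the transition state of the hydrogen shift from C8 to C6 when the group on C4 is changed from oxazol-2-yl to chloro?

Both reactions keep the same chain and the same reacting atoms. C6 is triply bonded to the positively charged N7, N7 is bonded to the negatively charged C10, C10 is bonded to C5, and C5 is double-bonded to C4, which carries the methyl carbon C8. The oxazol-2-yl member is drawn as `C[C:6]#[N+:7][CH-:10]/[C:5](C)=[C:4](/c1ncco1)[CH3:8]>>C/[CH:6]=[N:7]/[CH:10]=[C:5](/C)[C:4](c1ncco1)=[CH2:8]`, and the chloro member as `C[C:6]#[N+:7][CH-:10]/[C:5](C)=[C:4](/Cl)[CH3:8]>>C/[CH:6]=[N:7]/[CH:10]=[C:5](/C)[C:4](Cl)=[CH2:8]`. In each, H8 leaves C8 and binds to C6: the H8-C6 bond forms and H8-C8 breaks. In the same step, C8-C4 rises to a double bond, C5-C10 rises to a double bond, C4-C5 drops to a single bond, and C6-N7 drops from a triple to a double bond.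

The one change is the group on C4: a five-membered oxazole ring in one member, a chlorine atom in the other. C4 holds no bond to H8 at either end of the step, but it is bonded directly to C8, so the varied group sits next to the atom that loses H8. C5, C10 and N7 lie between C4 and C6, the atom that gains H8. Two questions are open. How high is the barrier in each member? And how do the breaking bond H8-C8 and the forming bond H8-C6 stand at each transition state?

For the energies, what follows is electronic energy at ωB97M-V/def2-TZVP on geometries from B3LYP-D3(BJ)/def2-SVP in the gas phase, with each barrier counted from the minimum at the reactant end of the path, wherever nothing else is named. From the oxazol-2-yl member to the chloro member the barrier in electronic energy above the minimum at the reactant end of the path at ωB97M-V/def2-TZVP//B3LYP-D3(BJ)/def2-SVP in the gas phase goes up by 1.2 kcal/mol, from 12.2 kcal/mol to 13.4 kcal/mol.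

Now the transition states, for which the bond orders are of Wiberg's kind, in the IAO basis, at B3LYP-D3(BJ)/def2-SVP. The group stands next to C8. The bond to ask about is H8-C8, set against H8-C6. H8-C8 and H8-C6 are about equally far along at the transition state of the oxazol-2-yl member. Now chloro on C4: H8-C8 and H8-C6 are about equally far along at the transition state of the chloro member.

How far have the bonds come in the two members, and how evenly do they change? The two members are about the same in the mean share of their change in bond order that the two forming and breaking bonds have made, the share of its change in bond order that H8-C6 has made, the share of its change in bond order that H8-C8 has made and the synchronicity, all at the transition state. And the place of the saddle point on the path? The transition state is central in both members.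

Where does each step end? Both products carry the methylene end C8 on C4, and C6 now bears the former H8. The reaction energy in electronic energy between the minima at the two ends of the path at ωB97M-V/def2-TZVP//B3LYP-D3(BJ)/def2-SVP in the gas phase for the oxazol-2-yl member, -24.3 kcal/mol, is lower than that for the chloro member, -23.2 kcal/mol.

Last comes a second reading of each barrier. The oxazol-2-yl member has a 9.9 kcal/mol barrier in electronic energy above the minimum at the reactant end of the path at B3LYP-D3(BJ)/def2-SVP in the gas phase for the oxazol-2-yl member. The chloro member has a 10.0 kcal/mol barrier in electronic energy above the minimum at the reactant end of the path at B3LYP-D3(BJ)/def2-SVP in the gas phase for the chloro member.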